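How far along its path does the saddle point lie in `O=[C:2]1[CH:6]=[CH:7][C@:8]1(F)C(F)F>>O=[C:2]=[CH:6]/[CH:7]=[C:8](/F)C(F)F`, and does that go with the other steps of its class?

Let us begin with the bonds. One bond has to be broken, C2-C8, and no new bond between two atoms has to be made. Three other bonds change their order: C2-C6 rises to a double bond, C7-C8 rises to a double bond, and C6-C7 drops to a single bond.

Now the two molecules. The reactant, `O=C1C=C[C@]1(F)C(F)F`, is a four-membered ring of carbon atoms that holds a ketone group and one carbon-carbon double bond. The product, `O=C=C/C=C(/F)C(F)F`, is an open chain of five carbon atoms. The same five carbon atoms, three fluorine atoms, three hydrogen atoms and one oxygen atom stand on both sides.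

As drawn, from left to right, this step is an electrocyclic ring opening of a cyclobutenone to a vinylketene.

Read the step atom by atom. C2 is the carbonyl carbon of the reactant: it carries the oxygen and is bonded to C6 and to C8. C6 and C7 are the carbons of the double bond in the ring, and each of them carries one hydrogen atom. C8 carries no hydrogen: its neighbours are C2, C7, a fluorine atom and a difluoromethyl group. It is drawn as a stereocentre, with those four different neighbours. The difluoromethyl group is a carbon with two fluorine atoms and one hydrogen atom, and none of its bonds is among those that change.

When C2-C8 breaks, the ring is gone, and C2 and C8 stand at the two ends of the stretch C2, C6, C7, C8. In the product C2 has two double bonds in a row, one to the oxygen and one to C6: that is the ketene unit. C6 and C7 keep their hydrogen atoms. C8 now has three neighbours: C7, the fluorine atom and the difluoromethyl group. Its stereocentre is gone, and both groups stay on it throughout. Of the four reacting carbons, then, C2 bears the oxygen, C6 and C7 bear hydrogen, and C8 bears the fluorine atom and the difluoromethyl group. The bond to watch along the path is C2-C8, the one that breaks.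

Counted from the minimum at the reactant end of the path, the energies are electronic, at B3LYP-D3(BJ)/def2-SVP in the gas phase; how far a bond has come is measured by the share made of its change in Wiberg bond order from end to end of the path. This step's barrier is 21.6 kcal/mol and its reaction energy -6.0 kcal/mol. The saddle point has C2-C8 at 2.14 Å (bond order 0.37). The breaking bond has come 62% of its way at the saddle point; the 632 steps of its class computed alike show a median of 59%, eight of ten between 56% and 63%: this step lies at the upper edge of that span, within a point of its end. Cut in two at their median reaction energy, -1.5 kcal/mol, these steps part so: the half with the lower reaction energies has its saddle points at a median of 58%, the other half at 60%: in this class the bonds have come less far at the saddle points of the steps with the lower reaction energies; this step is of the half with the lower reaction energies. Beside two other classes computed alike, from the most downhill on, each with its median reaction energy and the median of how far the bonds have come at its saddle points: 65 steps of the kind a loss of carbon dioxide from a dioxazolone to an isocyanate (the Lossen type): -46.0 kcal/mol, 45%; 43 steps of the kind a 4 pi electrocyclic ring closure of a pentadienyl cation: -19.5 kcal/mol, 29%; this step's own class, 632 steps: -1.5 kcal/mol, 59%. Within 4 points of the median of this step's class: there lie eight of ten or more of its steps, and so much a next step of the class has to allow for; less far the lower that next step's reaction energy.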